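`CCC[C:2]#[N+:5][S-:8].c1cc([C:7]#[CH:1])ccn1>>CCC[c:2]1[n:5][s:8][c:7](-c2ccncc2)[cH:1]1`

`COC(=O)C[C:2]#[N+:5][S-:8].c1cc([C:7]#[CH:1])ccn1>>COC(=O)C[c:2]1[n:5][s:8][c:7](-c2ccncc2)[cH:1]1`

Each of the two reactions drawn here, read from left to right, is a 1,3-dipolar cycloaddition of a nitrile sulfide to an alkyne.

What stays the same in both reactions is the alkyne and the way it is used. This partner is an ethynylpyridine: a pyridine ring that carries a carbon-carbon triple bond on the ring carbon opposite its nitrogen. C1 is the terminal alkyne carbon, with its hydrogen, and C7 is the alkyne carbon joined to the pyridine ring. The other partner in each reaction is a nitrile sulfide, drawn with a triple bond between C2 and N5, a positive charge on N5 and a negative charge on S8.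

In the propyl member and the (methoxycarbonyl)methyl member alike, two bonds form and none breaks: C2-C1 closes one side of the new ring and S8-C7 the other. C2-N5 and C1-C7 are drawn as triple bonds in the reactants and as ring bonds in the product.

The one change is the group on C2, the atom where the new C2-C1 bond forms, which puts that group directly on a reacting atom. In the propyl member it is a plain three-carbon chain. In the (methoxycarbonyl)methyl member it is a methylene carrying a methyl ester, with the ester carbonyl carbon bonded to that methylene.

The products are isothiazoles, five-membered rings of three carbons, one nitrogen and one sulfur. Each has the pyridine ring on the carbon next to sulfur, the varied group on the carbon next to nitrogen, and one ring hydrogen on the carbon between those two.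

Both levels are asked on one set of geometries, optimised at B3LYP-D3(BJ)/def2-SVP; at 1.0 kcal/mol or less a gap counts as too close to call; the barriers are told in electronic energy, in the gas phase; for either member a barrier is the height above the separated molecules.

The propyl member comes to a barrier of 12.2 kcal/mol at M06-2X/def2-TZVP, the (methoxycarbonyl)methyl member to one of 10.9 kcal/mol; the gap is 1.3 kcal/mol, and the lower barrier is the (methoxycarbonyl)methyl member's.

At ωB97M-V/def2-TZVP the calculation gives 10.9 kcal/mol for the propyl member and 9.6 kcal/mol for the (methoxycarbonyl)methyl member; the gap is 1.3 kcal/mol, and the lower barrier is the (methoxycarbonyl)methyl member's.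

The propyl member's barrier moves by -1.3 kcal/mol from M06-2X/def2-TZVP to ωB97M-V/def2-TZVP, the (methoxycarbonyl)methyl member's by -1.3 kcal/mol; the gap, the (methoxycarbonyl)methyl member's barrier less the propyl member's, stays at -1.3 kcal/mol: no move, to the tenth.

Among 363 counted pairs that 281 reactions of the class form, a single barrier moves by a median of 1.9 kcal/mol, the gap of a pair by a median of 0.1 kcal/mol, signs left aside; eight of ten gaps keep within 0.4 kcal/mol; 131 of the pairs have a gap that is called at M06-2X/def2-TZVP: at ωB97M-V/def2-TZVP the order is kept in 108 of these, turned round in none and too close to call in 23; this pair is among those counted.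

As for a further pair of this class, the gap at M06-2X/def2-TZVP stands for the gap at ωB97M-V/def2-TZVP, give or take 0.4 kcal/mol in eight cases of ten; against a gap's 0.1 kcal/mol, a barrier's own median move is 1.9 kcal/mol: twice as much or more; the 0.4 kcal/mol comes from the spread of the gaps' moves and holds nothing of the error of either level.

For this pair the gap's move is 0.0 kcal/mol: within the 0.4 kcal/mol of eight in ten; and the order stands: the lower barrier is the (methoxycarbonyl)methyl member's at M06-2X/def2-TZVP and at ωB97M-V/def2-TZVP.

How often such an estimate holds was counted on some computed cases of the class; for further cases it may hold less often.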